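`n1cnc2c([c:7]1[Cl:8])[nH]c(n2-c1cc(C(C)=O)ccc1)=O.C1[NH:3]CCC1`

Let us put two bonds on the board, C7-N3 and C7-Cl8, and write the reaction as drawn beside them: `n1cnc2c([c:7]1[Cl:8])[nH]c(n2-c1cc(C(C)=O)ccc1)=O.C1[NH:3]CCC1>>c1(=O)n(c2ncn[c:7]([NH+:3]3CCCC3)c2[nH]1)-c1cccc(c1)C(=O)C.[Cl-:8]`. C7-N3 forms and C7-Cl8 breaks. As drawn, the step is an attack by a neutral amine on a heteroaryl carbon that bears chlorine.

Let us read the drawing slowly. The substrate has a six-membered ring with two nitrogens, fused to a five-membered ring that carries a carbonyl group and an aryl group with an acetyl substituent. Cl8 stands on C7. N3 sits in the ring of the pyrrolidine and bears one hydrogen. In the product N3 is bonded to C7, bears that hydrogen and carries a positive formal charge, and Cl8 stands alone as chloride.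

Now we ask three plain questions. How high is the saddle point of this step? Does that number change with the kind of energy? Does it change with the zero we choose?

We need a convention for the board: barriers start from the isolated molecules, in gas-phase electronic energy, save where noted. Energies and structures were computed with OrbMol v2, which is a neural network potential.

On that convention the calculation gives this saddle point a 13.0 kcal/mol barrier in electronic energy above the separate molecules. The path was traced from one initial conformer.

Next we change the kind of energy. Low modes after Grimme means that each vibration's entropy lies between that of a harmonic oscillator and that of a free rotor, the softer vibrations nearer the rotor, while zero-point energy and enthalpy stay harmonic. For the same saddle point we now write a 28.5 kcal/mol barrier in free energy (Grimme's treatment of low modes, at 298 K and 1 atm) above the separate molecules. Free energy instead of electronic energy raises the barrier counted from the separate molecules by 15.5 kcal/mol.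

Where does the count begin? We have two reactants, and we can take them apart or take them held together at a minimum. The second zero gives us a 22.2 kcal/mol barrier in electronic energy above the two partners' complex. Counting from the complex of both partners instead of the separate molecules puts 9.2 kcal/mol on the electronic barrier. Changing the kind of energy once more, we write a 24.5 kcal/mol barrier in free energy above the partners' complex.

This step has a reaction energy that comes to -18.1 kcal/mol in electronic energy between the two end minima, where the products lie together as an ion pair (counted from the reactants' complex, not from the separated molecules). The potential approximates ωB97M-V in def2-TZVPD. The energy of the saddle point was lowered by three tenths of a kcal/mol, to agree with DFT on related steps.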